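`C=C[N:9]=[N+:8]=[N-:3].C/[CH:2]=[CH:4]\[N+](=O)[O-]>>C=C[N:9]1[N:8]=[N:3][C@@H:4]([N+](=O)[O-])[C@H:2]1C`

`C=C[N:9]=[N+:8]=[N-:3].CCC(=O)/[CH:4]=[CH:2]\C>>C=C[N:9]1[N:8]=[N:3][C@H:4](C(=O)CC)[C@@H:2]1C`

As drawn, from left to right, either reaction is a 1,3-dipolar cycloaddition of an azide to an alkene.

One thing differs between the two drawings, the group on C4. The nitro member carries a nitro group there, bonded through its nitrogen; the propanoyl member carries a propanoyl group, bonded through its carbonyl carbon, with an ethyl group on the other side of that carbonyl. C4 is itself an atom that gains a bond, so the changed group sits directly on a bond-forming carbon. The rest is shared. The azide is vinyl azide in both members, with the vinyl group on N9 and the nitrogen chain running N9, N8, N3. In the alkene partner, C2 carries a methyl group, and that methyl and the group on C4 are drawn cis about the double bond. In both reactions two bonds form, N9-C2 and N3-C4, and C2-C4 and N8-N9 each drop to a single bond. Every atom of both molecules ends up in the product. Each product is a triazoline, a five-membered ring of N9, N8, N3, C4 and C2 with a double bond between N8 and N3. The vinyl group stays on N9, the methyl group on C2 and the varied group on C4.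

The energies at both levels rest on the geometries optimised at B3LYP-D3(BJ)/def2-SVP; electronic energy and the gas phase apply to every barrier here; at 1.0 kcal/mol or less a gap counts as too close to call; both members' barriers are counted from the separated molecules.

At B3LYP-D3(BJ)/def2-SVP the barrier is 12.8 kcal/mol for the nitro member and 11.0 kcal/mol for the propanoyl member; the gap is 1.8 kcal/mol, and the lower barrier is the propanoyl member's.

At B3LYP-D3(BJ)/def2-TZVP one finds a barrier of 16.6 kcal/mol for the nitro member and of 14.9 kcal/mol for the propanoyl member; the propanoyl member's is the lower by 1.7 kcal/mol.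

Going from B3LYP-D3(BJ)/def2-SVP to B3LYP-D3(BJ)/def2-TZVP, the barrier of the nitro member moves by +3.8 kcal/mol, that of the propanoyl member by +3.9 kcal/mol; taken as the propanoyl member's barrier less the nitro member's, the gap is -1.8 kcal/mol at B3LYP-D3(BJ)/def2-SVP and -1.7 kcal/mol at B3LYP-D3(BJ)/def2-TZVP, a move of 0.1 kcal/mol.

Among 490 counted pairs that 505 reactions of the class form, a gap moves by 0.5 kcal/mol in the median where a barrier moves by 4.1 kcal/mol (sizes alone), and by 1.0 kcal/mol or less in eight pairs of ten; the order that is called at B3LYP-D3(BJ)/def2-SVP, in 278 pairs, stands at B3LYP-D3(BJ)/def2-TZVP in 234, is turned round in none and is too close to call in 44; this pair is one of those counted.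

For a further pair of this class, take the gap at B3LYP-D3(BJ)/def2-SVP as the estimate of the gap at B3LYP-D3(BJ)/def2-TZVP, usually to within 1.0 kcal/mol; the barriers themselves move at least twice as far: 4.1 kcal/mol in the median against 0.5 kcal/mol; the 1.0 kcal/mol comes from the spread of the gaps' moves and says nothing of the error of either level.

Here the gap moves by 0.1 kcal/mol, which is within the allowance of 1.0 kcal/mol; the order of the two holds, with the propanoyl member the lower at B3LYP-D3(BJ)/def2-SVP as at B3LYP-D3(BJ)/def2-TZVP.

How often such an estimate holds was counted on some computed cases of the class; for further cases it may hold less often.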